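The reaction `COc1cccc([C:8]#[N+:6][S-:9])c1.C[C:2]#[C:7]Br>>COc1cccc(-[c:8]2[n:6][s:9][c:7](Br)[c:2]2C)c1` asks for two new bonds, C8-C2 and S9-C7, and no atom has to leave. To a synthetic chemist this is a ring-building reaction: every atom of the two starting materials ends up in the product.

Take the partners one at a time. `COc1cccc([C:8]#[N+:6][S-:9])c1` is a nitrile sulfide: a benzene ring with a methoxy group and, meta to it, the chain C8, N6, S9. C8 is triple-bonded to N6, N6 carries the formal plus charge and S9 carries the formal minus charge. `C[C:2]#[C:7]Br` is a bromoalkyne: C2 carries a methyl group, C7 carries the bromine, and the two carbons share a triple bond.

The product `COc1cccc(-c2nsc(Br)c2C)c1` is an isothiazole, a five-membered ring holding one sulfur, one nitrogen and three carbons. Three of those ring atoms come from one partner and two from the other.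

Which end goes where? The drawing answers that. C8, the carbon bearing the aryl group, is bonded to C2, the carbon bearing the methyl group. S9 is bonded to C7, the carbon bearing the bromine. N6 and S9 stay joined to each other, so the nitrogen-sulfur link of the nitrile sulfide remains as a ring bond. C8-N6 and C2-C7 are the two triple bonds as drawn; their atoms stay joined, and in the product each is a ring bond. The bromine stays on C7, the methyl group on C2 and the aryl group on C8. The formal charges on N6 and S9 are gone in the product as drawn.

No structure was relaxed in a solvent: each number there rests on single points at the gas-phase geometries and is set against the gas phase; energies are electronic, at B3LYP-D3(BJ)/def2-SVP, the barrier counted from the complex of the two partners; 0.5 kcal/mol or less counts as about the same. For this step the calculation gives a barrier of 19.4 kcal/mol in the gas phase. In acetonitrile the conductor-like model leaves the barrier unchanged to the tenth of a kcal/mol and SMD lowers it by 0.1 kcal/mol: both count as about the same as in the gas phase. In toluene the conductor-like model leaves the barrier unchanged to the tenth of a kcal/mol and SMD raises it by 0.1 kcal/mol: both count as about the same as in the gas phase. In the conductor-like model the barrier comes out about the same in acetonitrile and in toluene: 0.0 kcal/mol apart. The charges are IAO charges. The labelled atoms are C8, N6 and S9 of the nitrile sulfide and C2 and C7 of the bromoalkyne; C8-C2 and S9-C7 are the new bonds, and C8-N6 and C2-C7 are the drawn triple bonds that become ring bonds. The labelled atoms bear about as much charge, whatever its sign, at the transition state as at the reactant end of the path. In every 100 steps computed alike whose labelled atoms bear about as much charge, signs aside, at the transition state, acetonitrile in the conductor-like model lowers the barrier in 46, raises it in 18 and leaves it about the same in 36: this step belongs to the 36 with about the same barrier; in SMD acetonitrile leaves this step's barrier about the same.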